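What barrier does this step have, how much does it depend on the kind of calculation, and what should I allow for on a next step like it?

Let us begin with what is drawn around the reacting atoms in `C[S@@:4]([CH2:8][C:6](C1CCC1)=[CH2:1])=[O:2]>>C[S:4][O:2][CH2:1][C:6](C1CCC1)=[CH2:8]`. As drawn, from left to right, this step is a [2,3]-sigmatropic rearrangement of an allylic sulfoxide or selenoxide (the Mislow-Evans type).

Take the reactant, `[CH2:1]=[C:6]([CH2:8][S@:4](C)=[O:2])C1CCC1`, from the sulfur outward. S4 carries three groups: a methyl group, the oxygen O2 on a double bond, and the methylene carbon C8. It is a stereocentre as drawn. C8 links the sulfur to C6, and C6 stands in the middle of the three-carbon allyl unit C8, C6, C1. C6 bears a cyclobutyl group, which is the same on both sides of the reaction. C1 is a terminal methylene carbon, joined to C6 by the double bond. C8 also has two hydrogens, beside its bond to sulfur. Neither end of the allyl unit carries a substituent; its one branch stands on its middle atom.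

Now the changes. O2 becomes attached to the other end of the allyl unit: the new bond C1-O2 forms. The C8-S4 bond breaks. C6-C8 rises to a double bond, C1-C6 drops to a single bond, and S4-O2 drops to a single bond. At the saddle point the reacting atoms S4, O2, C1, C6 and C8 form a ring of five atoms. The product, `[CH2:8]=[C:6]([CH2:1][O:2][S:4]C)C1CCC1`, is a sulfenate ester with a new sulfur-oxygen-carbon chain: S4 now bears only the methyl group and O2, each by a single bond, and C8 is the terminal methylene carbon of the new double bond.

Counted from the reactant at its lowest located minimum: electronic energies, gas phase, geometries from B3LYP-D3(BJ)/def2-SVP throughout. This step's barrier reads 16.5 kcal/mol at B3LYP-D3(BJ)/def2-SVP and 29.6 kcal/mol at ωB97M-V/def2-TZVP, a move by +13.1 kcal/mol. The 114 steps of its class computed alike show +12.1 kcal/mol in the median for that change, eight of ten between +7.4 kcal/mol and +13.5 kcal/mol: this step lies inside that span. In eight of ten or more of these steps the class's median, added to the barrier at B3LYP-D3(BJ)/def2-SVP, gave the barrier at ωB97M-V/def2-TZVP to within 4.7 kcal/mol: on a next step of the class computed alike allow for that much. On this step itself 16.5 kcal/mol with the median added gives 28.6 kcal/mol, 1.0 kcal/mol from the 29.6 kcal/mol at ωB97M-V/def2-TZVP: within that allowance; taken as it is, the barrier at B3LYP-D3(BJ)/def2-SVP misses that at ωB97M-V/def2-TZVP by 13.1 kcal/mol; this step is one of the 114 steps counted.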